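Two bonds have to change in `c1coc(-c2ccc[c:6]([N+:4]#[C-:9])c2)c1>>c1coc(-c2ccc[c:6]([C:9]#[N:4])c2)c1`: C6-C9 forms and C6-N4 breaks.

The step drawn here, read from left to right, is a rearrangement of an isocyanide to a nitrile.

What is the molecule on the left? It is built from two rings joined by a single carbon-carbon bond: a benzene ring of six carbons and a furan ring of four carbons and one oxygen. The furan ring is attached through the carbon next to its oxygen. On the benzene ring, C6 carries the isocyanide group. One ring carbon stands between C6 and the benzene carbon that carries the furan ring.

How is the isocyanide group attached to C6? The chain of atoms runs C6, N4, C9. N4 is bonded to C6 and, by a triple bond, to C9. N4 carries a formal positive charge and C9 a formal negative charge. C9 has N4 as its sole neighbour.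

What is the molecule on the right? It holds the same atoms, and the chain now runs C6, C9, N4. C9 is bonded to C6 and, by a triple bond, to N4. N4 is the end atom of the chain, with C9 as its sole neighbour. As drawn, neither of these two atoms carries a formal charge in the product, which has a nitrile group on C6.

What happens at the reacting atoms, then? C6 exchanges one partner for the other: C6-N4 breaks and C6-C9 forms. N4 and C9 stay joined by a triple bond in both drawn structures, and the pair ends up attached to the ring through its other atom. C6 is the one ring atom that changes a bond.

What stands next to C6? Its two neighbours in the benzene ring are carbons that each bear one hydrogen. The furan ring sits on the benzene carbon one atom beyond one of these neighbours, and it stands there on both sides of the reaction.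

At B3LYP-D3(BJ)/def2-SVP in the gas phase: electronic energies, counted from the minimum at the reactant end of the path; a bond's progress is the share made of its change in Wiberg bond order between the path's two ends. The barrier comes to 42.2 kcal/mol, the reaction energy to -19.2 kcal/mol. At the saddle point C6-C9 measures 1.64 Å (bond order 0.69) and C6-N4 measures 1.79 Å (bond order 0.44).

The 195 steps of its class, computed alike, have a median of 61% for how far the two forming and breaking bonds have come at the saddle point, and eight of ten lie between 53% and 62%; here it is 61% on the mean: this step lies at that median. Taken class by class, 87 classes computed alike: the classes' saddle points lie at a median of 27% in the third with the most downhill median reaction energies (-107.9 kcal/mol to -31.5 kcal/mol), 39% in the middle third, 51% in the third at the uphill end (-9.5 kcal/mol to +39.7 kcal/mol); this step's class, at -19.3 kcal/mol, belongs to the middle third; for related steps textbooks know this direction, the more downhill the earlier the saddle point, as the Hammond postulate. Eight of ten or more of the steps of this step's class keep within 8 points of its median; allow for as much on a next step of the class.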